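`C[C:3](=[O:5])[SiH2:1]c1cccc(F)c1`

Which bonds have to be made and broken among Si1, C3 and O5? Read them off the labelled reaction: `C[C:3](=[O:5])[SiH2:1]c1cccc(F)c1>>C[C:3][O:5][SiH2:1]c1cccc(F)c1`. As drawn, from left to right, this step is a 1,2-shift of silicon from carbon to oxygen in an acylsilane. Si1-O5 forms and Si1-C3 breaks. C3-O5 drops to a single bond in the same step.

What does the reactant look like around these three atoms? C3 is a carbonyl carbon with three neighbours: a methyl group, O5 through a double bond, and Si1 through a single bond. It bears no hydrogen. O5 has C3 as its one neighbour, and you reach Si1 from O5 through C3.

And silicon? Si1 carries four single bonds: one to C3, two to hydrogens and one to a carbon of the benzene ring. What about the ring itself? It has six carbons, and its one fluorine stands meta to the carbon that bears silicon. You count no formal charge anywhere in the molecule.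

Which parts have no share in the change? The methyl group, the two hydrogens, the ring and the fluorine: each is drawn the same on both sides of the arrow.

What is new in the product? O5 now stands between C3 and Si1, with a single bond to each. C3 now has two neighbours, the methyl group and O5, and it is drawn with no hydrogen and no formal charge. Si1 keeps four single bonds, with O5 in the place of C3.

In this class one molecule passes through the saddle point; level, geometries and harmonic frequencies: B3LYP-D3(BJ)/def2-SVP, gas phase; both barriers count from the reactant at its lowest located minimum. The energy that vibrations keep at absolute zero, the zero-point energy, differs between starting point and saddle point: that difference is added. A correction of -1.0 kcal/mol leads from 36.5 kcal/mol in electronic energy to 35.5 kcal/mol with zero-point energy. In the 81 reactions counted for this class the median correction is -0.7 kcal/mol, four in five from -1.1 kcal/mol to -0.4 kcal/mol. Among these reactions a correction of -0.7 kcal/mol brought the electronic barrier to the one with zero-point energy, within a margin of 0.4 kcal/mol, in at least four cases in five. Here: 36.5 kcal/mol less 0.7 kcal/mol leaves 35.8 kcal/mol, against 35.5 kcal/mol computed: 0.3 kcal/mol apart, inside the margin. With the geometries unchanged, a better level, ωB97M-V/def2-TZVP, gives this step an electronic barrier of 28.6 kcal/mol.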